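`COC(=O)c1cc[c:5]([O:2][C:3](C)=[S:6])cc1`

C5-S6 has to form and C5-O2 has to break in `COC(=O)c1cc[c:5]([O:2][C:3](C)=[S:6])cc1>>COC(=O)c1cc[c:5]([S:6][C:3](C)=[O:2])cc1`.

As drawn, from left to right, this step is a 1,3 shift of an aryl group from oxygen to sulfur in O-aryl thiono compounds.

What is the starting molecule? It is a methyl benzoate. Its six-membered benzene ring carries the methyl ester group on one carbon and, on the ring carbon directly across from it, the oxygen O2. That ring carbon is C5.

What sits at the reacting atoms? C5 has two ring neighbours, each bearing a hydrogen, and its third bond goes to O2. O2 links the ring to C3. C3 bears a methyl group and a double bond to the sulfur S6, and S6 has no other partner.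

Where does the aryl group land? O2 and S6 are both attached to C3, and the ring carbon C5 passes from the one to the other across that three-atom chain.

What is new in the product `COC(=O)c1cc[c:5]([S:6][C:3](C)=[O:2])cc1`? S6 now bears the ring through C5 and stays attached to C3, and C3-S6 drops to a single bond. O2-C3 rises to a double bond, and O2 now bears C3 alone.

The geometries come from B3LYP-D3(BJ)/def2-SVP; the barriers, electronic energies in the gas phase, count from the reactant at its lowest located minimum.

This step's barrier reads 40.1 kcal/mol at B3LYP-D3(BJ)/def2-SVP and 38.0 kcal/mol at B3LYP-D3(BJ)/def2-TZVP, a move by -2.1 kcal/mol.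

In its class 253 steps are computed alike, median move -2.3 kcal/mol; between -2.5 kcal/mol and -1.9 kcal/mol fall eight of ten moves: this step lies inside that span.

For a next step of this class computed alike, add the class's median to its barrier at B3LYP-D3(BJ)/def2-SVP and allow 0.4 kcal/mol either way for the barrier at B3LYP-D3(BJ)/def2-TZVP: the sum lay that near in eight of ten or more of the steps counted.

Left as it stands, this step's 40.1 kcal/mol at B3LYP-D3(BJ)/def2-SVP lies 2.1 kcal/mol from its barrier at B3LYP-D3(BJ)/def2-TZVP; with the median added the sum reads 37.8 kcal/mol and misses by 0.2 kcal/mol: within the allowance.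

This step is one of the 253 steps counted.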